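As drawn in `C[C:8]1=[CH:3][C:2](C)(C)[S:7][CH:5]=[CH:6]1>>C/[C:8]([CH:3]=[C:2](C)C)=[CH:6]/[CH:5]=[S:7]`, two methyl groups sit on C2, the saturated ring carbon, which is bonded to the sulfur atom S7. The ring neighbour of C2 on the carbon side, C3, carries one hydrogen, and a third methyl group sits on C8, the next ring atom along. S7 carries no group, and its second ring neighbour, C5, carries one hydrogen, as does C6. The reactant is a neutral six-membered ring of five carbon atoms and one sulfur atom, with two carbon-carbon double bonds in it. The ring opens where S7-C2 breaks. C3-C8 drops to a single bond, and C6-C5 drops to a single bond. C2-C3 rises to a double bond, C8-C6 rises to a double bond, and S7-C5 rises to a double bond. The product is an open chain in which S7 is a terminal atom bonded to C5 alone, and C2 has no bond to sulfur. We have computed 37 reactions of this reaction's class ourselves and counted them into a card (a summary in numbers, counted over reactions of one class); as drawn, each of them is a six-electron ring opening of a 2H-thiopyran, in which the bond from sulfur to the saturated ring carbon breaks, to an open-chain thiocarbonyl compound with a cis middle double bond; without exception they start from 2,2-dimethyl-2H-thiopyran, a 2,2-dimethyl-2H-thiopyran with one further group at position 3, 4, 5 or 6, or a 2H-thiopyran whose only group stands at position 6. Measured from the minimum at the reactant end of the path, every barrier here is an electronic energy at ωB97M-V/def2-TZVP//B3LYP-D3(BJ)/def2-SVP in the gas phase. The barriers on the card centre on a median of 31.6 kcal/mol and, for eight of ten, stay between 30.2 kcal/mol and 32.4 kcal/mol. Tried on its own members, each left out in turn, the median of the others misses the calculated barrier by 1.2 kcal/mol on the mean; 89% of these estimates lie within two kcal/mol. This reaction's own estimate, made without it, is 31.6 kcal/mol. Calculated, this reaction's barrier is 30.6 kcal/mol. This barrier lies inside the span in which eight of ten of the card's barriers lie. At 1.0 kcal/mol too high, the estimate's miss is about as large as the card's mean error of 1.2 kcal/mol. At the saddle point, S7-C2: between 2.61 Å and 2.70 Å in eight of ten of the card's reactions, 2.65 Å by the card's estimate, 2.62 Å in the calculation.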